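Which groups sit at the reacting atoms? You can read them off this drawing: `Cc1ccc([C@@H:1]2[CH2:6][C:9](=O)[CH2:7]2)cc1>>Cc1ccc([CH:1]=[CH2:7])cc1.O=[C:9]=[CH2:6]`. The step drawn here, read from left to right, is a [2+2] cycloreversion of a cyclobutanone to a ketene and an alkene.

Start with the reactant and walk round its four-membered ring: C1, C6, C9, C7, and back to C1. What does C1 carry? It has one hydrogen and an aryl group, a benzene ring with a methyl group in the para position. What about C9? It is the carbonyl carbon, with a double bond to oxygen and single bonds to C6 and C7. Are C1 and C9 bonded to each other? No: they are joined through C6 and through C7. Each of these two is a methylene group bearing two hydrogens and nothing else. As drawn, each lies between C1 and C9, and the labels are what tell them apart.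

Which bonds change? All four bonds of the ring do, and you can sort them into two pairs. The C6-C1 bond breaks, and the C7-C9 bond breaks. These two share no atom; they stand on opposite sides of the ring. The other two ring bonds keep their atoms and change their order. C6-C9 rises to a double bond, and this gives the ketene, with C9 bearing the oxygen and C6 its two hydrogens. C1-C7 rises to a double bond, and this gives the alkene, with C1 bearing the aryl group and its hydrogen, and C7 its two hydrogens. What happens to the hydrogens along the way? Every one of them stays on its own carbon. One molecule enters the step, and two leave it.

In this class one molecule passes through the saddle point; level, geometries and harmonic frequencies: B3LYP-D3(BJ)/def2-SVP, gas phase; both barriers count from the reactant at its lowest located minimum. Added here is the change in zero-point energy, the energy that a molecule's vibrations keep even at absolute zero. 38.8 kcal/mol in electronic energy, 36.8 kcal/mol with zero-point energy: a correction of -2.0 kcal/mol. Four in five of 44 counted reactions of the class show a correction from -2.6 kcal/mol to -2.0 kcal/mol, median -2.2 kcal/mol. Taking 2.2 kcal/mol off the electronic barrier of each of these reactions gave the one with zero-point energy to within 0.4 kcal/mol in at least four cases in five: the margin to keep. Here: 36.6 kcal/mol with the median correction, 36.8 kcal/mol by the calculation: 0.2 kcal/mol apart, inside the margin.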